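`CCC(=O)[N-:4][N+:9](C)=[CH2:2].c1cc([C:1]#[CH:5])co1`

Two bonds have to be made here, C2-C5 and N4-C1, and the reaction as drawn is `CCC(=O)[N-:4][N+:9](C)=[CH2:2].c1cc([C:1]#[CH:5])co1>>CCC(=O)[N:4]1[N:9](C)[CH2:2][CH:5]=[C:1]1c1ccoc1`. Nothing is drawn as breaking outright, but C2-N9 drops to a single bond and C5-C1 drops to a double bond. One reactant is `CCC(=O)[N-:4][N+:9](C)=[CH2:2]`. N4 carries the negative charge and the propanoyl group, N9 carries the positive charge and a methyl group, and C2 is the methylene end, joined to N9 by the double bond. The other reactant is `c1cc([C:1]#[CH:5])co1`. C1 carries the furan ring, C5 is the end carbon with its hydrogen, and the two are joined by the triple bond. C2 has to reach C5 and N4 has to reach C1, so N9 ends up in a ring with all four of them. The product `CCC(=O)N1C(c2ccoc2)=CCN1C` has a five-membered ring holding both nitrogens side by side. As drawn, from left to right, this step is a 1,3-dipolar cycloaddition of an azomethine imine to an alkyne.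

Before I plan around that ring, I want to know how high the climb is, where its top sits, and how the two new bonds share the work. From here on, the level is B3LYP-D3(BJ)/def2-SVP in the gas phase, the energies are given in electronic energy and a barrier is counted from the complex of the two partners, unless something else is named. For the bonds, the bond orders are of Wiberg's kind, in the IAO basis.

Where on the path does the transition state lie? The transition state lies at 25% of the stretch of the path in which the bonds change. How high does it stand? The calculation gives a 9.6 kcal/mol barrier in electronic energy above the complex of the two partners at B3LYP-D3(BJ)/def2-SVP in the gas phase. Next to that stands a 13.6 kcal/mol barrier in electronic energy above the complex of the two partners at ωB97M-V/def2-TZVP//B3LYP-D3(BJ)/def2-SVP in the gas phase. Which of the two new bonds has come further there? At the transition state, N4-C1 is less advanced than C2-C5. Is this transition state early or late? Early or late is judged here by the bond orders: on average the two forming bonds have come 24% of their way at the transition state (early under 40%, late over 60%), which makes it early; the place on the way, in per cent of the stretch, is a second measure.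

Do C2-C5 and N4-C1 change together or one after the other? Along the path N4-C1 lags behind C2-C5. Along the path the bonds change in one stage. At what point is each bond half changed? C2-C5 is half changed at 33% of the stretch of the path in which the bonds change, and N4-C1 is half changed at 68% of that stretch.

Look now at C2 and C5, then at N4 and C1. 50% of the way along the stretch of the path in which the bonds change, the electronic energy at B3LYP-D3(BJ)/def2-SVP in the gas phase lies 2.0 kcal/mol below the complex of the two partners; C2-C5 measures 1.64 Å (bond order 0.85), N4-C1 measures 2.39 Å (0.34). Then look once more at the same two pairs of atoms, C2 with C5 and N4 with C1. 99% of the way along that stretch, the energy lies at -40.8 kcal/mol; C2-C5 measures 1.52 Å (bond order 1.00), N4-C1 measures 1.56 Å (0.95). The path goes on beyond the point at 99% of that stretch: the energy there is still 14.5 kcal/mol above the minimum at the product end of the path. For the whole step, the calculation finds a reaction energy of -55.3 kcal/mol in electronic energy between the minima at the two ends of the path at B3LYP-D3(BJ)/def2-SVP in the gas phase.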